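The question is how high the barrier of the step below comes out at each of four levels of theory, and how far the number differs from level to level.

In `COC(OC)/[CH:1]=[CH:3]/[CH2:6][N:8]=[N+:5]=[N-:9]>>COC(OC)[C@H:1]([CH:3]=[CH2:6])[N:9]=[N+:5]=[N-:8]`, C1 carries a hydrogen and a carbon bearing two methoxy groups, C3 carries a hydrogen and links C1 to C6, and C6 is a methylene group that holds the azide through N8. On the left, C1 and C3 share the double bond, and the azide chain runs from N8 through N5 to N9, which has the formal negative charge. On the right, N9 stands on C1, the formal negative charge is on N8, and C6 is a methylene end doubly bonded to C3. Read across the arrow, N9-C1 forms and N8-C6 breaks, while C3-C1 drops to a single bond and C6-C3 rises to a double bond.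

The step drawn here, read from left to right, is a [3,3]-sigmatropic shift of an allylic azide (Winstein rearrangement).

The saddle point of this step and the minima on both sides were optimised at B3LYP-D3(BJ)/def2-SVP, in the gas phase, and each other level is a single point on those geometries. How high does the saddle point stand above the reactant? How far does that number shift from level to level on the same structures? And what energy separates the two sides?

Barriers are counted from the reactant at its lowest located minimum; unless something else is named they are given in electronic energy, in the gas phase, at B3LYP-D3(BJ)/def2-SVP. Two of the other levels differ from the geometry's own in the basis set alone, the third in the functional alone. For the first of these basis sets, in electronic energy in the gas phase, the change from B3LYP-D3(BJ)/def2-SVP to B3LYP-D3(BJ)/6-31G(d)//B3LYP-D3(BJ)/def2-SVP lowers the barrier, counted from the reactant at its lowest located minimum, by 2.7 kcal/mol. For the second, in electronic energy in the gas phase, the change from B3LYP-D3(BJ)/def2-SVP to B3LYP-D3(BJ)/def2-TZVP//B3LYP-D3(BJ)/def2-SVP lowers the barrier, counted from the reactant at its lowest located minimum, by 1.6 kcal/mol. For the change of functional, in electronic energy in the gas phase, the change from B3LYP-D3(BJ)/def2-SVP to PBE0-D3(BJ)/def2-SVP//B3LYP-D3(BJ)/def2-SVP raises the barrier, counted from the reactant at its lowest located minimum, by 3.1 kcal/mol.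

With the shifts stated, the barriers themselves come next. In the calculation, on the geometries optimised at B3LYP-D3(BJ)/def2-SVP, the saddle point's and those of the minima on both sides, the barrier in electronic energy above the reactant at its lowest located minimum in the gas phase comes to 24.4 kcal/mol at B3LYP-D3(BJ)/def2-SVP, 21.7 kcal/mol at B3LYP-D3(BJ)/6-31G(d), 22.8 kcal/mol at B3LYP-D3(BJ)/def2-TZVP and 27.5 kcal/mol at PBE0-D3(BJ)/def2-SVP.

Now the two sides of the step. The step has a reaction energy of 1.1 kcal/mol in electronic energy between the separate, relaxed molecules of the two sides at B3LYP-D3(BJ)/def2-SVP in the gas phase. Next comes a reaction energy of 2.1 kcal/mol in electronic energy between the separate, relaxed molecules of the two sides at B3LYP-D3(BJ)/6-31G(d)//B3LYP-D3(BJ)/def2-SVP in the gas phase. Then comes a reaction energy of 2.2 kcal/mol in electronic energy between the separate, relaxed molecules of the two sides at B3LYP-D3(BJ)/def2-TZVP//B3LYP-D3(BJ)/def2-SVP in the gas phase. Finally comes a reaction energy of 1.4 kcal/mol in electronic energy between the separate, relaxed molecules of the two sides at PBE0-D3(BJ)/def2-SVP//B3LYP-D3(BJ)/def2-SVP in the gas phase.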